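`c1cc([C+]([CH:4]=[CH2:7])[CH:8]=[CH2:6])co1>>c1cc(C2=[CH:8][CH2:6][CH2:7][CH+:4]2)co1`

`Fc1c(F)c(F)c([C+]([CH:4]=[CH2:7])[CH:8]=[CH2:6])c(F)c1F>>Fc1c(F)c(F)c(C2=[CH:8][CH2:6][CH2:7][CH+:4]2)c(F)c1F`

As drawn, from left to right, either reaction is a 4 pi electrocyclic ring closure of a pentadienyl cation.

One change separates the two structures: the group on the cationic carbon. The 3-furyl member carries a furan ring there, attached through a ring carbon that is not bonded to the ring oxygen. The pentafluorophenyl member carries a benzene ring with a fluorine on each of its five other ring carbons. The rest is drawn alike in both. Each reactant is a chain of five carbons with the formal positive charge on the central carbon, which also bears the group. Two vinyl arms leave that carbon: in one, C4 is doubly bonded to C7; in the other, C8 is doubly bonded to C6. C7 and C6 are the methylene ends of the chain.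

C7-C6 forms, closing the chain into a ring, and this is the one new bond. As drawn, no bond breaks. C7-C4 drops to a single bond, and C8-C6 drops to a single bond.

The group sits on the central carbon, bonded to C4 and C8. That carbon stands two bonds from either end of the new bond, so the group is further off, on neither C7 nor C6 and on no neighbour of theirs.

Each product is a ring of five carbons with the group as its substituent. In it, a double bond joins the group's carbon to C8, C6 and C7 are methylene carbons, and C4 bears the formal positive charge.

All barriers here come from one level, B3LYP-D3(BJ)/def2-SVP, in the gas phase; each structure is optimised at B3LYP-D3(BJ)/def2-SVP, and the harmonic frequencies are computed on it at the same level; either member's barrier starts from the reactant at its lowest located minimum; two barriers that lie 1.0 kcal/mol or less apart count as too close to call; zero-point-corrected means that the zero-point energy of the harmonic vibrations is added to the electronic energy.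

In electronic energy the barrier is 16.1 kcal/mol for the 3-furyl member and 9.4 kcal/mol for the pentafluorophenyl member: the two lie 6.7 kcal/mol apart, and the pentafluorophenyl member has the lower barrier.

The barriers in the zero-point-corrected energy are 15.4 kcal/mol for the 3-furyl member and 8.8 kcal/mol for the pentafluorophenyl member; the gap is 6.6 kcal/mol, and the lower barrier is the pentafluorophenyl member's.

The 3-furyl member's barrier moves by -0.7 kcal/mol from electronic energy to the zero-point-corrected energy, the pentafluorophenyl member's by -0.6 kcal/mol: the gap (the pentafluorophenyl member's barrier less the 3-furyl member's) goes from -6.7 kcal/mol to -6.6 kcal/mol and so moves by 0.1 kcal/mol.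

With 44 pairs of 31 reactions of this class counted, by size, the median move is 0.6 kcal/mol for a barrier and 0.1 kcal/mol for a gap, and eight gaps of ten move by 0.3 kcal/mol or less; of the 39 pairs whose gap is called in electronic energy, the order is kept in the zero-point-corrected energy by 39, turned round by none and too close to call for none; the count holds this pair too.

Turning to a further pair of the class, the gap in the zero-point-corrected energy is usually found within 0.3 kcal/mol of the gap in electronic energy; the barriers themselves move at least twice as far: 0.6 kcal/mol in the median against 0.1 kcal/mol; these numbers leave aside how near the harmonic treatment comes to the truth.

The gap of this pair moves by 0.1 kcal/mol, which lies within the 0.3 kcal/mol of eight in ten; the pentafluorophenyl member has the lower barrier in electronic energy and in the zero-point-corrected energy alike: the order holds.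

How often such an estimate holds was counted on some computed cases of the class; for further cases it may hold less often.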